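Which groups sit on the reacting atoms and next to them? The step as drawn is `CC[S@+:6]([CH2:1][CH3:4])[CH-:2]c1ccncc1>>[CH2:4]=[CH2:1].CC[S:6][CH2:2]c1ccncc1`.

The step drawn here, read from left to right, is an alpha',beta elimination of a free sulfonium ylide over five centres, the ylide carbon taking the beta hydrogen, giving an alkene and a sulfide.

What does the left side hold? It is one molecule, `CC[S@+:6]([CH2:1][CH3:4])[CH-:2]c1ccncc1`, with a formal positive charge on S6 and a formal negative charge on the bonded atom C2. S6 bears two ethyl groups, and one of them is the labelled chain of C1 and C4, joined to sulfur through C1. H4 is one of the three hydrogens on C4, the methyl end of that chain. C2 bears one hydrogen of its own and a pyridine ring, attached at the ring carbon para to the ring nitrogen.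

What does the right side hold? It has two molecules. One is ethene, `[CH2:4]=[CH2:1]`, built from C4 and C1, with two hydrogens on each. The other is the sulfide `CC[S:6][CH2:2]c1ccncc1`, in which C2 is a methylene group carrying the former H4. Neither S6 nor C2 has a formal charge on this side.

Which bonds differ between the two sides? One bond is new: H4-C2 forms. Two are gone: H4-C4 breaks, and C1-S6 breaks. C4-C1 rises to a double bond, drawn single on the left and double in ethene. S6 has three bonds to carbon on the left and two on the right.

Throughout this class one molecule becomes two; each reaction energy is the difference between the separate, relaxed molecules of the two sides: what the product side has, less what the reactant side has; the geometries, the harmonic frequencies and the energies all come from one level, B3LYP-D3(BJ)/def2-SVP in the gas phase.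

This step's reaction energy: -16.6 kcal/mol in electronic energy, -18.3 kcal/mol with zero-point energy; the correction is -1.7 kcal/mol.

Every vibration keeps some energy even at absolute zero, its zero-point energy; where one molecule splits, some of its vibrations turn into translation and rotation of the two parts, which takes from the product side's zero-point energy.

For the 8,144 computed steps of whatever class in which one molecule becomes two, the largest with 24 non-hydrogen atoms, around a median of -3.8 kcal/mol, four in five of the corrections lie from -5.0 kcal/mol to -2.4 kcal/mol; for any such step of a class not counted here: take 3.8 kcal/mol off its electronic reaction energy; margin 1.4 kcal/mol.

Counting this class alone, 50 steps give a median correction of -1.2 kcal/mol, four in five between -1.7 kcal/mol and -1.0 kcal/mol; the step told here stands at the lower end of that range.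

Knowing the class sharpens the estimate: take 1.2 kcal/mol off the electronic reaction energy of a further step to reach the one with zero-point energy, margin 0.5 kcal/mol, as far as that range reaches from the median; such a margin covers the correction alone and says nothing of how accurate either reaction energy is.

On this step, by the count of molecules alone, -16.6 kcal/mol less 3.8 kcal/mol gives -20.4 kcal/mol, 2.1 kcal/mol from the computed -18.3 kcal/mol: outside the count's margin of 1.4 kcal/mol.

With the class's median instead, -16.6 kcal/mol less 1.2 kcal/mol makes -17.8 kcal/mol, 0.5 kcal/mol away from the computed -18.3 kcal/mol, inside the class's margin of 0.5 kcal/mol; on this step the class's rule is the closer of the two.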